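Question: which bonds change in the step `CC[CH:7]=[N+:4]=[N-:8].C[C:5]1=[C:6](C)C(=O)OC1=O>>CC[C@H:7]1[N:4]=[N:8][C@@:6]2(C)C(=O)OC(=O)[C@@:5]12C`, and how high is its barrier?

At the saddle point the reacting atoms form a ring of five atoms: C7, N4, N8, C6 and C5. Three of these atoms come from `CC[CH:7]=[N+:4]=[N-:8]`. C7 is the carbon of the diazo group and bears an ethyl group and one hydrogen, N4 is the central nitrogen with the formal positive charge, and N8 is the terminal nitrogen with the formal negative charge. The other two come from `C[C:5]1=[C:6](C)C(=O)OC1=O`, whose anhydride ring has five ring atoms: C5, C6, two carbonyl carbons and the oxygen between these. C5 and C6 are joined by the double bond, and each bears a methyl group and a carbonyl carbon. They carry the same kinds of substituent, so this partner offers a single constitution of adduct.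

The diazo group has two ends, C7 and N8, and the double bond has two ends, C5 and C6. The ends meet in pairs: C7-C5 forms and N8-C6 forms, in the same step. C7-N4 drops to a single bond, and C5-C6 drops to a single bond. As drawn, the two nitrogens carry a double bond on both sides of the arrow, and the formal charges are gone in `CC[C@H:7]1[N:4]=[N:8][C@@:6]2(C)C(=O)OC(=O)[C@@:5]12C`. This product has two rings that share C5-C6: the anhydride ring and a new ring that holds both nitrogens. C7 keeps its ethyl group and its hydrogen, and C5 and C6 keep their methyl groups. As drawn, C7, C6 and C5 are stereocentres.

What remains is the height of the barrier for this addition.

Each number in a solvent rests on single points at the gas-phase geometries, in electronic energy at B3LYP-D3(BJ)/def2-SVP, and is set against the gas phase; the barrier is counted from the complex of the two partners; up to 0.5 kcal/mol counts as about the same.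

For this addition the calculation gives a barrier of 13.9 kcal/mol in the gas phase.

With the conductor-like model, acetonitrile lowers the barrier by 2.5 kcal/mol; toluene lowers it by 1.3 kcal/mol.

With SMD, acetonitrile lowers the barrier by 2.1 kcal/mol; toluene lowers it by 0.6 kcal/mol.

The two continuum models part most for toluene: SMD gives a barrier 0.7 kcal/mol higher than the conductor-like model.

By charge is meant the IAO charge.

The labelled atoms are C7, the diazo carbon, N4 and N8, the central and terminal nitrogens, and C5 and C6, the doubly bonded carbons of the anhydride; at them C7-C5 and N8-C6 form, and C7-N4 and C5-C6 each drop to a single bond.

The labelled atoms bear 0.25 e less charge, whatever its sign, at the transition state than at the reactant end of the path.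

Take 100 steps computed alike whose labelled atoms bear over 0.10 e less charge, signs aside, at the transition state: acetonitrile in the conductor-like model lowers the barrier in 30 of them, leaves it about the same in 35 and raises it in 35; this step is among the 30 with the lower barrier; in SMD acetonitrile lowers this step's barrier.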